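What stands on the reacting atoms? The chain `C/[N:9]=[N+:4](\C)[N-:1]C1CCC1` has three nitrogens in a row. N1 at one end bears the cyclobutyl group and a formal negative charge. N4 in the middle bears a methyl group and a formal positive charge. N9 at the other end bears a methyl group and is doubly bonded to N4. The alkyne `[CH:3]#[C:6]C(F)(F)F` has two reacting carbons: C6 bears the trifluoromethyl group, and C3 is the terminal carbon with its hydrogen.

Which end of the chain meets which end of the alkyne? Two new nitrogen-carbon bonds form either way, and the product has a ring of five atoms. On path 1, N9-C3 and N1-C6 form: `C/[N:9]=[N+:4](\C)[N-:1]C1CCC1.FC(F)(F)[C:6]#[CH:3]>>C[N:9]1[N:4](C)[N:1](C2CCC2)[C:6](C(F)(F)F)=[CH:3]1`. The cyclobutyl-bearing nitrogen then stands next to the trifluoromethyl-bearing carbon. On path 2, N9-C6 and N1-C3 form: `C/[N:9]=[N+:4](\C)[N-:1]C1CCC1.FC(F)(F)[C:6]#[CH:3]>>C[N:9]1[N:4](C)[N:1](C2CCC2)[CH:3]=[C:6]1C(F)(F)F`. Here the cyclobutyl-bearing nitrogen stands next to the carbon with the hydrogen, and the trifluoromethyl-bearing carbon stands next to the methyl-bearing N9.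

What might the structures alone lead one to expect? The forecaster reasoned that the negatively charged N1 should be the most nucleophilic site of the chain. The forecaster expected that the trifluoromethyl group would polarize the lowest empty orbital of the alkyne toward C3. Matching the large orbital coefficients would bond N1 to C3 and N9 to C6, the pairing of path 2. Path 1 would bring the cyclobutyl and trifluoromethyl groups into contact at the transition state, and the forecaster judged that path 2 would be the gentler arrangement. The forecaster expected that path 2 would have the lower barrier.

Now the barriers. The level is ωB97M-V/def2-TZVP//B3LYP-D3(BJ)/def2-SVP in the gas phase and the energies are given in electronic energy, unless something else is named; a barrier is counted from the separated molecules. The blind forecast that path 2 would have the lower barrier does not hold: the barrier in electronic energy above the separated molecules at ωB97M-V/def2-TZVP//B3LYP-D3(BJ)/def2-SVP in the gas phase on path 2, 10.8 kcal/mol, and that on path 1, 11.4 kcal/mol, are about the same.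

Next come the transition states themselves. The charges are IAO charges and the bond orders are of Wiberg's kind, in the IAO basis, at B3LYP-D3(BJ)/def2-SVP. In each transition state the reacting atoms form a ring of five atoms. N9-C3 has covered 35% of the way to its product bond order at the transition state of path 1, and N1-C6 has covered 26% of the way to its product bond order. For the other pairing of atoms, N9-C6 has covered 29% of the way to its product bond order at the transition state of path 2, and N1-C3 has covered 33% of the way to its product bond order. As for the place of these saddle points along the reaction, the transition state is early in both paths.

What separates the two barriers? The barrier in electronic energy above the separated molecules at ωB97M-V/def2-TZVP//B3LYP-D3(BJ)/def2-SVP in the gas phase of path 1 and that of path 2 lie 0.6 kcal/mol apart, which counts as about the same. On this gap, path 2 and path 1 lie too close to name a winner.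

How is the charge spread over the alkyne carbons at the saddle points? The two carbons carry -0.15 e on C3 at the transition state of path 1 and -0.15 e on C6. In the other ring they carry -0.13 e on C6 at the transition state of path 2 and -0.17 e on C3. For the nitrogen ends, the two paths are about the same in the charge on N9 and the charge on N1, all at the transition state.

The products come next. The reaction energy in electronic energy between the separate, relaxed molecules of the two sides at ωB97M-V/def2-TZVP//B3LYP-D3(BJ)/def2-SVP in the gas phase on path 2, -61.7 kcal/mol, and that on path 1, -61.2 kcal/mol, are about the same.

A second pair of barriers stands beside the first: the barrier in electronic energy above the separated molecules at B3LYP-D3(BJ)/def2-SVP in the gas phase on path 2, 6.1 kcal/mol, and that on path 1, 6.6 kcal/mol, are about the same.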